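Notes on the ring that loses carbon dioxide. The reactant is `O=[C:5]1[CH2:3][CH:8]=[C:4](C2CCCC2)[CH2:2][O:1]1`, a six-membered ring of C5, C3, C8, C4, C2 and O1. C5 carries the carbonyl oxygen outside the ring and stands between the ring oxygen O1 and the methylene carbon C3. C2 is the second methylene carbon, bonded to O1 on one side and to C4 on the other. C4 bears the cyclopentyl group and is double-bonded to C8, which carries one hydrogen. The cyclopentyl group therefore stands right next to C2, an atom that loses a bond, and C4 itself loses none of its bonds.

The products as drawn are `O=[C:5]=[O:1]` and `[CH2:3]=[CH:8][C:4](=[CH2:2])C1CCCC1`. The ring has to open at two places. C3-C5 breaks and C2-O1 breaks. C3-C8 rises to a double bond, C4-C2 rises to a double bond and O1-C5 rises to a double bond, while C8-C4 drops to a single bond. The calculation treats all six changes as one step through one saddle point.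

The saddle point and the minima on both sides were optimised at B3LYP-D3(BJ)/def2-SVP in the gas phase, and the other levels below are single points on those structures. Open questions: how high is that saddle point above the reactant, what energy separates the two sides, and how far do those numbers differ from level to level?

Barriers are counted from the reactant at its lowest located minimum; unless something else is named they are given in electronic energy, in the gas phase, at B3LYP-D3(BJ)/def2-SVP. For the loss of carbon dioxide, the calculation puts a barrier of 41.3 kcal/mol in electronic energy above the reactant at its lowest located minimum at B3LYP-D3(BJ)/def2-SVP in the gas phase. The step as a whole carries a reaction energy of 3.5 kcal/mol in electronic energy between the separate, relaxed molecules of the two sides at B3LYP-D3(BJ)/def2-SVP in the gas phase.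

Next comes a single point with the same functional and another basis set. This one gives a barrier of 40.1 kcal/mol in electronic energy above the reactant at its lowest located minimum at B3LYP-D3(BJ)/6-31G(d)//B3LYP-D3(BJ)/def2-SVP in the gas phase. For the step as a whole it gives a reaction energy of 4.7 kcal/mol in electronic energy between the separate, relaxed molecules of the two sides at B3LYP-D3(BJ)/6-31G(d)//B3LYP-D3(BJ)/def2-SVP in the gas phase. Set against B3LYP-D3(BJ)/def2-SVP, B3LYP-D3(BJ)/6-31G(d)//B3LYP-D3(BJ)/def2-SVP lowers the barrier, counted from the reactant at its lowest located minimum, by 1.2 kcal/mol, both in electronic energy in the gas phase.

Now another functional and another basis set, on the same structures. This single point returns a barrier of 48.5 kcal/mol in electronic energy above the reactant at its lowest located minimum at M06-2X/def2-TZVP//B3LYP-D3(BJ)/def2-SVP in the gas phase. The step as a whole now carries a reaction energy of 2.9 kcal/mol in electronic energy between the separate, relaxed molecules of the two sides at M06-2X/def2-TZVP//B3LYP-D3(BJ)/def2-SVP in the gas phase. Set against B3LYP-D3(BJ)/def2-SVP, M06-2X/def2-TZVP//B3LYP-D3(BJ)/def2-SVP raises the barrier, counted from the reactant at its lowest located minimum, by 7.1 kcal/mol, both in electronic energy in the gas phase.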